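`CC(C)C[c:5]1[n:1][n:3][n:6](-c2ccccc2)[n:8]1`

Question: for the step below, which bonds change between which atoms, what barrier do two kinds of calculation give it, where does it stand among the steps of its class, and what should be allowed for on a next step of that class?

An isobutyl group stands on C5 and a phenyl group on N6 in the reactant of the step drawn as `CC(C)C[c:5]1[n:1][n:3][n:6](-c2ccccc2)[n:8]1>>CC(C)C[C:5]#[N+:8][N-:6]c1ccccc1.[N:1]#[N:3]`. As drawn, from left to right, this step is a loss of dinitrogen from a 2,5-disubstituted tetrazole to a nitrile imine.

The reactant `CC(C)C[c:5]1[n:1][n:3][n:6](-c2ccccc2)[n:8]1` is a neutral five-membered ring of one carbon and four nitrogens. Its ring atoms run C5, N1, N3, N6, N8 and back to C5. The methylene carbon of the isobutyl group is the atom bonded to C5, and this group is the one substituent on that carbon. The phenyl group is bonded directly to N6. N1, N3 and N8 bear no substituent. C5 has N1 and N8 as its neighbours in the ring, and N6 has N3 and N8. N8 therefore stands between the two substituted ring atoms, while N1 and N3 form the unsubstituted pair on the opposite side.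

Two bonds break: C5-N1 and N6-N3. The ring opens at these two places and gives two products. N1 and N3 leave as dinitrogen, `[N:1]#[N:3]`, in which N3-N1 is drawn as a triple bond. The other product, `CC(C)C[C:5]#[N+:8][N-:6]c1ccccc1`, is an open chain of C5, N8 and N6. In it C5-N8 is drawn as a triple bond, C5 keeps the isobutyl group, N8 bears a formal positive charge, and N6 bears a formal negative charge and the phenyl group.

Barriers from the reactant at its lowest located minimum, in electronic energy, in the gas phase, on geometries optimised at B3LYP-D3(BJ)/def2-SVP.

At B3LYP-D3(BJ)/def2-SVP this step's barrier is 38.5 kcal/mol, at ωB97M-V/def2-TZVP 46.3 kcal/mol: a move by +7.8 kcal/mol.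

The class's own record, 125 steps computed alike: a median move of +7.9 kcal/mol, eight of ten from +6.8 kcal/mol to +9.0 kcal/mol: this step lies inside that span.

Add the class's median to a barrier at B3LYP-D3(BJ)/def2-SVP: in eight of ten or more of these steps the sum lay within 1.1 kcal/mol of the barrier at ωB97M-V/def2-TZVP; on a next step of the class allow for as much.

For this step too the sum came within the allowance: 46.4 kcal/mol, 0.1 kcal/mol from its barrier at ωB97M-V/def2-TZVP.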